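The ring of atoms where the bonds change, at the saddle point of `[H]/N=[C:2](\N)[C@@H:3](N)[C:9](O)=[O:8]>>[H]/N=[C:2](\N)[O:8]/[C:9](O)=[CH:3]/N`, has four members: C2, C3, C9 and O8. A carbon-oxygen bond forms, a carbon-carbon bond breaks, a carbon-carbon single bond becomes a double bond and a carbon-oxygen double bond becomes a single bond: this pattern the step shares with the other members of its class, steps that start from one molecule, all from two public data sets, all recomputed at one level. Of a structure only the changing bonds, and which of them have an atom in common, decide on membership; 10 non-hydrogen atoms is the largest member's size. Start with the reactant, an amino acid whose alpha carbon is C3. C3 is a stereocentre and bears one hydrogen, an amino group, the carboxylic acid carbon C9 and the amidine carbon C2. C2 carries an imine nitrogen with its own hydrogen, by a double bond, and an amino group, by a single bond. C9 carries the hydroxyl group and, by a double bond, the carbonyl oxygen O8. No atom has a formal charge as drawn. In the reactant C2 and O8 are unbonded, with C3 and C9 as the two atoms between them. Four bonds change between these labelled atoms. C2-O8 forms. C3-C2 breaks. C3-C9 rises to a double bond. C9-O8 drops to a single bond. What is new in the product: O8 bridges C2 and C9. C2 is now the carbon of an isourea, with oxygen in the place that C3 held. C9 bears two oxygens and a double bond to C3. C3 is a double-bond carbon bearing one hydrogen and an amino group, and the stereocentre is gone. Measured from the minimum at the reactant end of the path, the two barriers share one level, B3LYP-D3(BJ)/def2-SVP, which also gave geometries and harmonic frequencies; the gas counts as ideal, 1 atm, 298.15 K; in this class one molecule passes through the saddle point. To the electronic barrier are added the changes in zero-point energy and thermal enthalpy and the entropy term, which is minus the temperature times the change in entropy. This step's barrier: 91.0 kcal/mol in electronic energy, 86.7 kcal/mol in free energy; the correction is -4.3 kcal/mol. -0.9 kcal/mol is the entropy term by itself: translation and nearly all rotation of the single molecule carry through to the saddle point unchanged. Four in five of 244 counted steps of the class show a correction from -3.2 kcal/mol to -0.4 kcal/mol, median -1.8 kcal/mol; this step's correction lies under that range. On a further step of the class take 1.8 kcal/mol off the electronic barrier and keep a margin of 1.4 kcal/mol: that held in at least four of five counted steps. On this step the rule predicts 89.2 kcal/mol, the calculation finds 86.7 kcal/mol, 2.5 kcal/mol away, outside the margin.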